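`COc1cccc([S@@:7](=O)[O:6][CH2:5][C:9](C)=[CH2:8])c1`

Let me start with what is drawn. Sulfur S7 carries three things: an oxo oxygen, an aryl ring with a methoxy group meta to the sulfur, and O6. O6 is bonded to the methylene carbon C5. C5 sits on C9. C9 bears a methyl group and is double-bonded to the terminal methylene C8. The reaction as drawn is `COc1cccc([S@@:7](=O)[O:6][CH2:5][C:9](C)=[CH2:8])c1>>COc1cccc([S:7](=O)([CH2:8][C:9](C)=[CH2:5])=[O:6])c1`.

I read the product. S7 now holds C8, the aryl ring and two oxygens, and the double bond runs between C9 and C5. S7 is a stereocentre in the reactant as drawn, and in the product it is one no more. Now I count the changes, one bond at a time. C8-S7 forms. C5-O6 breaks. C9-C5 rises to a double bond. C8-C9 drops to a single bond. O6-S7 rises to a double bond.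

The step drawn here, read from left to right, is a [2,3] rearrangement of an allyl sulfinate to an allyl sulfone.

At the transition state the reacting atoms form a ring of five atoms: S7, O6, C5, C9 and C8.

So what do I need to settle? How high is the barrier? From which point do I count it? Does the number stay put when the level changes?

I fix my terms now: the level is ωB97M-V/def2-TZVP//B3LYP-D3(BJ)/def2-SVP in the gas phase, the energies are given in electronic energy and a barrier is counted from the reactant at its lowest located minimum, unless something else is named. The calculation finds a 39.1 kcal/mol barrier at ωB97M-V/def2-TZVP//B3LYP-D3(BJ)/def2-SVP in the gas phase, in electronic energy, above the reactant at its lowest located minimum. That is my reference number.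

Next, the starting point. The reactant end of the path is a minimum too, and I treat it as a starting point of its own. The same saddle point carries a 36.9 kcal/mol barrier at ωB97M-V/def2-TZVP//B3LYP-D3(BJ)/def2-SVP in the gas phase, in electronic energy, above the minimum at the reactant end of the path.

Next, the level. I hold the geometries and swap only the energy method. With the saddle point and the minima on both sides kept as optimised at B3LYP-D3(BJ)/def2-SVP, the barrier in electronic energy above the reactant at its lowest located minimum in the gas phase comes to 37.5 kcal/mol at B3LYP-D3(BJ)/def2-SVP, 41.5 kcal/mol at ωB97X-D/6-311+G(d,p), 44.2 kcal/mol at ωB97X-D/def2-SVP, 38.1 kcal/mol at ωB97X-D/def2-TZVP and 39.1 kcal/mol at ωB97M-V/def2-TZVP.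

Now I compare three of these with the geometry's own level, one at a time. From B3LYP-D3(BJ)/def2-SVP to ωB97X-D/6-311+G(d,p)//B3LYP-D3(BJ)/def2-SVP the barrier, counted from the reactant at its lowest located minimum, rises by 4.0 kcal/mol; both barriers are in electronic energy in the gas phase. From B3LYP-D3(BJ)/def2-SVP to ωB97X-D/def2-SVP//B3LYP-D3(BJ)/def2-SVP the barrier, counted from the reactant at its lowest located minimum, rises by 6.7 kcal/mol; both barriers are in electronic energy in the gas phase. From B3LYP-D3(BJ)/def2-SVP to ωB97X-D/def2-TZVP//B3LYP-D3(BJ)/def2-SVP the barrier, counted from the reactant at its lowest located minimum, moves by 0.6 kcal/mol: the two values count as about the same; both barriers are in electronic energy in the gas phase.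

Where does the step lead? I still have to set the two ends against each other.

I note a 2.3 kcal/mol reaction energy at B3LYP-D3(BJ)/def2-SVP in the gas phase, in electronic energy, between the minima at the two ends of the path.

I finish with a -11.5 kcal/mol reaction energy at ωB97M-V/def2-TZVP//B3LYP-D3(BJ)/def2-SVP in the gas phase, in electronic energy, between the minima at the two ends of the path.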